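The bonds to make and break stand in this drawing, `c1cc[c:4]([O:1][C:5](C2CC2)=[S:6])cc1>>c1cc[c:4]([S:6][C:5](C2CC2)=[O:1])cc1`: C4-S6 has to form and C4-O1 has to break. Read it with me. C4 is a carbon of the phenyl ring, and on the left it holds O1. O1 is joined to C5, and C5 carries the cyclopropyl ring and a double bond to S6. On the right, C4 holds S6, and C5 has O1 as its double-bonded partner. So O1-C5 rises to a double bond and C5-S6 drops to a single bond. The step drawn here, read from left to right, is a 1,3 shift of an aryl group from oxygen to sulfur in O-aryl thiono compounds.

What do you want to know about this step? Two things. How high is the barrier on the way from left to right? And how far does that number differ from one level of theory to another? Keep both questions open for a moment.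

The saddle point and the minima on both sides were optimised at B3LYP-D3(BJ)/def2-SVP, in the gas phase. Every other level you meet here is a single point on those structures. The setting, unless another is named: electronic energy, B3LYP-D3(BJ)/def2-SVP, the gas phase, with a barrier measured from the reactant at its lowest located minimum.

Where do we start? With the geometry's own level, where the calculation has a barrier that comes to 42.4 kcal/mol above the reactant at its lowest located minimum, in electronic energy at B3LYP-D3(BJ)/def2-SVP in the gas phase. The step as a whole comes with a -10.5 kcal/mol reaction energy between the reactant and the product, each at its lowest located minimum, in electronic energy at B3LYP-D3(BJ)/def2-SVP in the gas phase.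

What happens if you remove the dispersion term and leave the rest of the level alone? You get a barrier that comes to 42.8 kcal/mol above the reactant at its lowest located minimum, in electronic energy at B3LYP/def2-SVP//B3LYP-D3(BJ)/def2-SVP in the gas phase. Alongside it stands a -10.6 kcal/mol reaction energy between the reactant and the product, each at its lowest located minimum, in electronic energy at B3LYP/def2-SVP//B3LYP-D3(BJ)/def2-SVP in the gas phase. At B3LYP-D3(BJ)/def2-SVP, in electronic energy, the D3(BJ) dispersion term moves the barrier, counted from the reactant at its lowest located minimum, by 0.4 kcal/mol: the two values count as about the same.

Now change the basis set and keep everything else. This step brings a barrier that comes to 40.1 kcal/mol above the reactant at its lowest located minimum, in electronic energy at B3LYP-D3(BJ)/def2-TZVP//B3LYP-D3(BJ)/def2-SVP in the gas phase. For the two ends, you now have a -13.0 kcal/mol reaction energy between the reactant and the product, each at its lowest located minimum, in electronic energy at B3LYP-D3(BJ)/def2-TZVP//B3LYP-D3(BJ)/def2-SVP in the gas phase. In electronic energy in the gas phase, the change from B3LYP-D3(BJ)/def2-SVP to B3LYP-D3(BJ)/def2-TZVP//B3LYP-D3(BJ)/def2-SVP lowers the barrier, counted from the reactant at its lowest located minimum, by 2.3 kcal/mol.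

Next, keep that basis set and take another functional. What does PBE0-D3(BJ)/def2-TZVP say? The calculation arrives at a barrier that comes to 41.1 kcal/mol above the reactant at its lowest located minimum, in electronic energy at PBE0-D3(BJ)/def2-TZVP//B3LYP-D3(BJ)/def2-SVP in the gas phase. With it comes a -12.9 kcal/mol reaction energy between the reactant and the product, each at its lowest located minimum, in electronic energy at PBE0-D3(BJ)/def2-TZVP//B3LYP-D3(BJ)/def2-SVP in the gas phase. In electronic energy in the gas phase, the change from B3LYP-D3(BJ)/def2-SVP to PBE0-D3(BJ)/def2-TZVP//B3LYP-D3(BJ)/def2-SVP lowers the barrier, counted from the reactant at its lowest located minimum, by 1.3 kcal/mol.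

One more functional on the same basis set. Here you read a barrier that comes to 46.7 kcal/mol above the reactant at its lowest located minimum, in electronic energy at M06-2X/def2-TZVP//B3LYP-D3(BJ)/def2-SVP in the gas phase. Beside it stands a -10.6 kcal/mol reaction energy between the reactant and the product, each at its lowest located minimum, in electronic energy at M06-2X/def2-TZVP//B3LYP-D3(BJ)/def2-SVP in the gas phase. In electronic energy in the gas phase, the change from B3LYP-D3(BJ)/def2-SVP to M06-2X/def2-TZVP//B3LYP-D3(BJ)/def2-SVP raises the barrier, counted from the reactant at its lowest located minimum, by 4.3 kcal/mol.

The last level on our list changes functional and basis set at once. What do you find there? You find a barrier that comes to 44.1 kcal/mol above the reactant at its lowest located minimum, in electronic energy at ωB97X-D/6-311+G(d,p)//B3LYP-D3(BJ)/def2-SVP in the gas phase. The two ends carry a -12.0 kcal/mol reaction energy between the reactant and the product, each at its lowest located minimum, in electronic energy at ωB97X-D/6-311+G(d,p)//B3LYP-D3(BJ)/def2-SVP in the gas phase. In electronic energy in the gas phase, the change from B3LYP-D3(BJ)/def2-SVP to ωB97X-D/6-311+G(d,p)//B3LYP-D3(BJ)/def2-SVP raises the barrier, counted from the reactant at its lowest located minimum, by 1.7 kcal/mol.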